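What sits at the reacting atoms as drawn? The step is `Fc1ccc(C[S:6][O:8][CH2:2][C:9]#[CH:3])cc1>>Fc1ccc(C[S@:6]([CH:3]=[C:9]=[CH2:2])=[O:8])cc1`. As drawn, from left to right, this step is a [2,3]-sigmatropic rearrangement of a propargylic sulfenate to an allenyl sulfoxide.

Which groups does the reactant place around those atoms? S6 carries two single bonds, one to O8 and one to the benzylic methylene of a para-fluorobenzyl group. O8 is bonded in turn to C2, a methylene carbon. C2 is attached to C9, and C9 is joined by a triple bond to C3, the alkyne terminus, which bears one hydrogen.

Which atoms stand outside the change? The benzylic carbon, the aryl ring and its fluorine carry no label, and none of their bonds changes. The para-fluorobenzyl group stays on S6 from one side of the step to the other.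

Which bonds change? C3-S6 forms, joining the sulfur to the alkyne terminus. C2-O8 breaks, parting the methylene carbon from the oxygen. In the same step C9-C2 rises to a double bond, O8-S6 rises to a double bond, and C3-C9 drops to a double bond. At the saddle point the reacting atoms form a ring of five atoms: S6, O8, C2, C9 and C3.

What is new in the product? S6 now bears three groups: O8 as a doubly bonded oxygen, the para-fluorobenzyl group and C3. The carbons C3, C9 and C2 form an allene, with one hydrogen on C3, none on C9 and two on C2. S6 is drawn as a stereocentre with a defined configuration.

Geometries from B3LYP-D3(BJ)/def2-SVP; on them electronic energies in the gas phase, barriers from the reactant at its lowest located minimum. -3.8 kcal/mol: by so much this step's barrier moves from B3LYP/def2-SVP, 25.0 kcal/mol, to B3LYP-D3(BJ)/def2-SVP, 21.2 kcal/mol. Over 42 steps of the class, computed alike, that change has a median of -2.3 kcal/mol; its middle eight tenths run from -4.0 kcal/mol to -0.5 kcal/mol: this step lies inside that span. A next step of this class computed alike: its barrier at B3LYP/def2-SVP plus the class's median, give or take 1.8 kcal/mol, is what to expect at B3LYP-D3(BJ)/def2-SVP: it held in eight of ten or more of these steps. For this step too the sum came within the allowance: 22.7 kcal/mol, 1.5 kcal/mol from its barrier at B3LYP-D3(BJ)/def2-SVP; without the median added the miss is 3.8 kcal/mol; this step is itself among the 42 steps counted.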